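`[H]/N=[C:4](/C)[N+:2](=C)/[C:1]([O-])=[CH:8]/C`

Student: How high is the barrier for moving C4 from N2 to C8 in `[H]/N=[C:4](/C)[N+:2](=C)/[C:1]([O-])=[CH:8]/C`, and what does the transition state look like?

Tutor: Let me begin with a forecaster who saw only the drawn structures. The forecaster thought at once of the formal charges in the reactant. It reasoned that a starting material with a cationic nitrogen and an anionic oxygen would release much energy on passing to an uncharged product with a carbonyl group. From this release the forecaster concluded that the transition state should be early. It expected the bond from C4 to the nitrogen to be stretched only in part, and it expected the new carbon-carbon contact to be the longer of the two distances. On the barrier the forecaster reasoned in two directions. It thought that a shift through four centres would normally be costly. It also argued that the charged reactant should already lie high in energy, and that the imine nitrogen and the methyl group on C4 could support positive character on the migrating carbon. The forecaster concluded that the climb should be passable and not forbidding.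

Now read the structures yourself. In the reactant C4 is bonded to N2, and N2 also carries a methylene group and is joined to C1. C1 bears the anionic oxygen and is drawn with a double bond to C8, which has a methyl group. The product is `[H]/N=[C:4](/C)[CH:8](C)[C:1](=O)[N:2]=C`. In the step C8-C4 forms and C4-N2 breaks. The atoms C4, N2, C1 and C8 make up a ring of four atoms at the transition state. On the course of the reaction the calculation says that the path runs in one stage.

Geometry comes next. At the start the calculation gives C4-N2 measuring 1.46 Å at the reactant end of the path. At the saddle point it finds C8-C4 at 2.17 Å and C4-N2 at 1.80 Å at the transition state. At the far end the calculation gives C8-C4 measuring 1.53 Å at the product end of the path.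

How far have the bonds changed at that saddle point? A convention is needed here: the bond orders are of Wiberg's kind, in the IAO basis and the charges are IAO charges, at B3LYP-D3(BJ)/def2-SVP. The calculation gives a bond order of 0.35 for C8-C4 at the transition state and a bond order of 0.52 for C4-N2. In terms of progress, C8-C4 has made 36% of its change in bond order, and C4-N2 has made 44% of its change in bond order. By the calculation, on average the two forming and breaking bonds stand at 40% of their change in bond order. The two bonds of the ring that stay in place also have values: the calculation gives a bond order of 0.92 for C1-N2 and a bond order of 1.19 for C8-C1.

What about the charges on the reacting atoms? On the migrating carbon the calculation gives 0.27 e on C4 at the reactant end of the path and 0.25 e on C4 at the transition state. On the nitrogen it gives -0.06 e on N2 at the reactant end of the path and -0.16 e on N2 at the transition state.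

Now your question about the height. A word on conventions: energies are given in electronic energy at ωB97M-V/def2-TZVP//B3LYP-D3(BJ)/def2-SVP in the gas phase, unless something else is named, and a barrier is counted from the minimum at the reactant end of the path. For the step the calculation gives a 32.1 kcal/mol barrier in electronic energy above the minimum at the reactant end of the path at ωB97M-V/def2-TZVP//B3LYP-D3(BJ)/def2-SVP in the gas phase. Across the methods used, the same saddle point gives a barrier in electronic energy above the minimum at the reactant end of the path in the gas phase of 29.8 kcal/mol at B3LYP-D3(BJ)/def2-SVP, 33.2 kcal/mol at M06-2X/def2-TZVP and 32.1 kcal/mol at ωB97M-V/def2-TZVP. For the whole step the calculation gives a reaction energy of -35.3 kcal/mol in electronic energy between the minima at the two ends of the path at ωB97M-V/def2-TZVP//B3LYP-D3(BJ)/def2-SVP in the gas phase.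

That leaves the comparison, item by item. On the forming bond: the blind forecast of 2.25 Å for C8-C4 at the transition state came out 0.08 Å too long, which counts as a hit. On the breaking bond: the forecast of 2.05 Å for C4-N2 came out 0.25 Å too long. On the position of the saddle point: the blind forecast that the transition state would be early does not hold: the saddle point is central. On the barrier: the blind forecast of 18.0 kcal/mol for the barrier in electronic energy above the minimum at the reactant end of the path at ωB97M-V/def2-TZVP//B3LYP-D3(BJ)/def2-SVP in the gas phase came out 14.1 kcal/mol too low.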